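In `C1C[C:7]([CH3:9])=[C:5]([N-:1][N+:8]#[C:3]C2CC2)C1>>C1C[C:7](=[CH2:9])/[C:5](=[N:1]\[N:8]=[CH:3]\C2CC2)C1`, the reactant is built on a five-membered carbocycle whose ring double bond joins C7 and C5. C7 carries the methyl carbon C9, and C5 carries N1. N1 bears a formal negative charge and is bonded to N8, which bears a formal positive charge and a triple bond to C3. C3 carries a cyclopropyl group and has no hydrogen.

As drawn, from left to right, this step is a [1,6] shift of hydrogen from a methyl group, cis to the dipole on the far carbon of the vinyl group, to the nitrile carbon of an N-vinyl nitrile imine, giving an azine. This shift is one of two rival steps of this nitrile imine, and this calculation does not show it to beat the other, ring closure to a 4H-pyrazole.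

H9 is one of the three hydrogens on C9. The six atoms C9, C7, C5, N1, N8 and C3 form the chain that links the carbon H9 leaves to the carbon that receives it. H9-C9 breaks and H9-C3 forms. In the same step, C7-C5 drops to a single bond, while C9-C7 and C5-N1 each rise to a double bond. N8-C3 drops to a double bond. New in the product `[CH2:9]=[C:7]1CCC/[C:5]1=[N:1]/[N:8]=[CH:3]/C1CC1` are the exocyclic methylene on the ring and the carbon-hydrogen bond at C3, which now bears the former H9 beside the cyclopropyl group; the formal charges are gone.

Electronic energies in the gas phase, barriers from the reactant at its lowest located minimum; both levels on geometries from B3LYP-D3(BJ)/def2-SVP. Between B3LYP/def2-SVP and B3LYP-D3(BJ)/def2-SVP this step's barrier moves by -2.0 kcal/mol: from 27.6 kcal/mol to 25.6 kcal/mol. Computed alike, 99 steps of its class show a median move of -2.5 kcal/mol; between -3.3 kcal/mol and -0.9 kcal/mol fall eight of ten moves: this step lies inside that span. For a next step of this class computed alike, add the class's median to its barrier at B3LYP/def2-SVP and allow 1.6 kcal/mol either way for the barrier at B3LYP-D3(BJ)/def2-SVP: in the class itself that held for eight of ten or more of the steps. Left as they are, this step's two barriers are 2.0 kcal/mol apart; the sum with the median is 25.1 kcal/mol, 0.5 kcal/mol the distance left: within the allowance. This step is itself among the 99 steps counted.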